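What did the forecaster have to go on, and what was kept from it? It saw the two drawn molecules, the product, the list of bonds that change, and the method that was to be used. It saw no energy, no distance and no bond order. To fix the names: partner A is `[cH:5]1[cH:7][cH:1]o[cH:4]1`, which bears C1, C4, C5 and C7, and partner B is `[CH2:2]=[C:6](C)C#N`, which bears C2 and C6. As drawn, partner A is a five-membered ring with one oxygen and four carbons. In partner B the atom C6 bears a methyl group and a cyano group, and C2 is a methylene end. The product `C[C@@:6]1(C#N)[CH2:2][C@@H:1]2[CH:7]=[CH:5][C@H:4]1O2` is bicyclic, with the oxygen as its bridge. C1-C2 forms and C4-C6 forms, C7-C5 rises to a double bond, and C2-C6 drops to a single bond.

How did the forecaster get from there to its guesses? The forecaster reasoned that partner A would have to give up part of the stabilisation of its ring on the way to the saddle point, and that this should make the climb costlier than for a diene without such stabilisation. It reasoned that the cyano group would ease the climb somewhat by polarising the double bond. The methyl group on C6 was expected to hinder the approach to C4 and to add to the barrier. For the geometry, the forecaster expected the methylene end C2 to find C1 readily, with a distance typical of a partial carbon-carbon bond. It thought that the contact at C6 would remain a good deal more open, since both substituents stand there and since developing negative character was expected on the carbon with the cyano group. With one bond expected to be partly made and the other only developing, the forecaster judged that the saddle point should lie in the middle of the path.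

What has to be known first is the geometry of the saddle point, where the reacting atoms form a ring of six atoms in the endo arrangement. The optimised structure has C1-C2 measuring 1.96 Å at the transition state. On that distance, the forecast of 2.12 Å for C1-C2 was 0.16 Å too long. What of the other new bond? Here the same structure shows C4-C6 measuring 2.33 Å. The forecast of 2.55 Å for C4-C6 was 0.22 Å too long.

A distance alone does not tell how much bonding is there, and a convention is needed for that: bond orders are Wiberg bond orders in the IAO basis and charges are IAO charges, at B3LYP-D3(BJ)/def2-SVP. In these terms C1-C2 stands at 56% of its change in bond order at the transition state, and C4-C6 stands at 35% of its change in bond order. Where on the path does that put the saddle point? For the pair, the two forming bonds have made 45% of their change in bond order on average. As to the position, the blind forecast that the transition state would be central holds: this is a central transition state.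

Does charge move between the partners on the way? At the frontier orbitals, the gap from the HOMO of partner A to the LUMO of partner B at B3LYP-D3(BJ)/def2-SVP, 4.9 eV, is smaller than the gap from the HOMO of partner B to the LUMO of partner A at B3LYP-D3(BJ)/def2-SVP, 7.9 eV. The charges add that partner A has given up 0.17 e of charge at the transition state.

How high is the climb? An energy means nothing until its terms are settled: what follows is electronic energy with zero-point energy at B3LYP-D3(BJ)/def2-TZVP on geometries from B3LYP-D3(BJ)/def2-SVP in the gas phase wherever nothing else is named, with each barrier counted from the separated molecules. The calculation arrives at a barrier in electronic energy with zero-point energy above the separated molecules at B3LYP-D3(BJ)/def2-TZVP//B3LYP-D3(BJ)/def2-SVP in the gas phase that comes to 22.5 kcal/mol. Against this number, the blind forecast of 21.0 kcal/mol for the barrier in electronic energy with zero-point energy above the separated molecules at B3LYP-D3(BJ)/def2-TZVP//B3LYP-D3(BJ)/def2-SVP in the gas phase was 1.5 kcal/mol too low, which counts as a hit.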